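`O=[S:9]1(=O)[CH2:7][CH:1]=[CH:4][CH2:5]1>>O=[S:9]=O.[CH2:7]=[CH:1][CH:4]=[CH2:5]`

`O=[S:9]1(=O)[CH2:7][CH:1]=[C:4](C(F)(F)F)[CH2:5]1>>O=[S:9]=O.FC(F)(F)[C:4]([CH:1]=[CH2:7])=[CH2:5]`

As drawn, from left to right, either reaction is a cheletropic loss of sulfur dioxide from a 3-sulfolene to a diene.

Common to the hydrogen member and the trifluoromethyl member is the ring of the reactant: five-membered, made of one sulfur and four carbons, with two oxygens double-bonded to the sulfur. S9 is bonded to the two methylene carbons C7 and C5, C7 is bonded to C1, C5 is bonded to C4, and the ring's double bond joins C1 and C4. In both members C7-S9 and C5-S9 break, and the sulfur departs with its two oxygens. C7-C1 rises to a double bond, C4-C5 rises to a double bond, and C1-C4 drops to a single bond. No new bond joins atoms that were apart in the ring. The one difference between the members stands on C4, which carries a hydrogen in the hydrogen member and a trifluoromethyl group in the trifluoromethyl member. C4 is the end of neither breaking bond: it is next to C5, which loses its bond to S9, and it belongs to both C1-C4 and C4-C5. C7, across the ring, is bonded to C1, which carries a hydrogen in both members. The products are sulfur dioxide and a diene with the chain C7, C1, C4, C5: butadiene from the hydrogen member, and butadiene bearing the trifluoromethyl group on C4 from the trifluoromethyl member.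

Electronic energy and the gas phase hold for every barrier here; no lower barrier is named where the two lie within 1.0 kcal/mol; the zero of both barriers is the reactant at its lowest located minimum; the energies at both levels rest on the geometries optimised at B3LYP-D3(BJ)/def2-SVP. The hydrogen member's barrier stands at 19.3 kcal/mol and the trifluoromethyl member's at 20.6 kcal/mol at B3LYP-D3(BJ)/def2-SVP; the gap is 1.3 kcal/mol, and the lower barrier is the hydrogen member's. For the hydrogen member the barrier at ωB97M-V/def2-TZVP is 33.4 kcal/mol, for the trifluoromethyl member it is 34.6 kcal/mol, a gap of 1.2 kcal/mol with the hydrogen member as the lower. From B3LYP-D3(BJ)/def2-SVP to ωB97M-V/def2-TZVP the hydrogen member's barrier moves by +14.1 kcal/mol and the trifluoromethyl member's by +14.0 kcal/mol; with its sign, as the trifluoromethyl member's barrier less the hydrogen member's, the gap reads +1.3 kcal/mol and then +1.2 kcal/mol: a move of 0.1 kcal/mol. For the 397 pairs counted in this class, which 293 reactions make up, a barrier's move has a median size of 13.9 kcal/mol, a gap's move one of 0.6 kcal/mol, and eight of ten gaps move by no more than 1.1 kcal/mol; among the 225 pairs with a called gap at B3LYP-D3(BJ)/def2-SVP the order is the same at ωB97M-V/def2-TZVP for 188, the other way round for none and too close to call for 37; this pair is among those counted. If a further pair of this class is in question, the gap at B3LYP-D3(BJ)/def2-SVP stands for the gap at ωB97M-V/def2-TZVP, give or take 1.1 kcal/mol in eight cases of ten; the barriers themselves move at least twice as far: 13.9 kcal/mol in the median against 0.6 kcal/mol; the 1.1 kcal/mol comes from the spread of the gaps' moves and holds nothing of the error of either level. With 0.1 kcal/mol, the move of this pair's gap lies within the 1.1 kcal/mol that eight of ten keep; and the order stands: the lower barrier is the hydrogen member's at B3LYP-D3(BJ)/def2-SVP and at ωB97M-V/def2-TZVP.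

How often such an estimate holds was counted on some computed cases of the class; for further cases it may hold less often.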